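`C1CC([C:8](/[CH:1]=[CH:2]\[CH3:3])=[O:7])C1`

A: Start at the carbonyl carbon C8. It carries O7, C1 and a cyclobutyl group. C1 is double-bonded to C2, and C2 holds the methyl carbon C3, which stands cis to C8 across that double bond.

B: And the hydrogen that moves?

A: H3, one of the three hydrogens on C3. Between C3 and O7 lie C2, C1 and C8. Drawn in full, the step is `C1CC([C:8](/[CH:1]=[CH:2]\[CH3:3])=[O:7])C1>>C1CC(/[C:8](=[CH:1]/[CH:2]=[CH2:3])[OH:7])C1`.

B: Which bonds differ between the two sides?

A: H3-C3 breaks and H3-O7 forms. C3-C2 rises to a double bond, C1-C8 rises to a double bond, C2-C1 drops to a single bond, and C8-O7 drops to a single bond. The cyclobutyl group is drawn alike on both sides.

As drawn, from left to right, this step is a [1,5] sigmatropic shift of hydrogen from a methyl group, cis to the carbonyl group, to the oxygen of an enone or enal, giving a dienol.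

B: What would one expect from these structures alone?

A: The forecaster reasoned that breaking and forming would be a single event with no intermediate, so the path should have one stage and the two bonds should change together. It reasoned that the dienol would be less stable than the ketone, so the transition state should lie late.

B: And the height of the barrier?

A: The forecaster reasoned that the oxygen terminus and the forming conjugation would bring the barrier down from that of a hydrocarbon shift.

B: What setting do the energies belong to?

A: The setting, unless another is named: electronic energy, B3LYP-D3(BJ)/def2-SVP, the gas phase, with a barrier measured from the minimum at the reactant end of the path. For the bonds, by bond order is meant the Wiberg bond order in the IAO basis.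

B: Which atom do we watch along the path?

A: H3, between C3 and O7: once 6% of the stretch of the path in which the bonds change lies behind, the electronic energy at B3LYP-D3(BJ)/def2-SVP in the gas phase has come to 10.4 kcal/mol above the minimum at the reactant end of the path; H3-O7 measures 1.77 Å (bond order 0.06), H3-C3 measures 1.10 Å (0.87).

B: Where does the transition state lie?

A: The transition state lies at 41% of the stretch of the path in which the bonds change. On its position, the blind forecast that the transition state would be late does not hold: judged by how far the bond changes have come at the transition state, 53% on average (under 40% early, over 60% late), the transition state is central; the per cent of the stretch says where it lies on the way, which is another measure.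

B: How high is the climb to it?

A: The calculation gives a 30.5 kcal/mol barrier above the minimum at the reactant end of the path, in electronic energy at ωB97M-V/def2-TZVP//B3LYP-D3(BJ)/def2-SVP in the gas phase. Beside it stands a 27.8 kcal/mol barrier above the minimum at the reactant end of the path, in electronic energy at B3LYP-D3(BJ)/def2-SVP in the gas phase. The blind forecast of 38.0 kcal/mol for the barrier in electronic energy above the minimum at the reactant end of the path at B3LYP-D3(BJ)/def2-SVP in the gas phase turned out 10.2 kcal/mol too high.

B: How do H3-C3 and H3-O7 compare in their timing?

A: H3-C3 and H3-O7 are about equally far along at the transition state. Over the stretch, H3-C3 reaches half of its change at 39% of the stretch of the path in which the bonds change, and H3-O7 reaches half of its change at 41% of that stretch. Concerning the sequence, the blind forecast that the two bonds would change together along the path is left without a verdict here. The forecast that the path would run in one stage holds: the path has a single stage.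

B: What do H3-O7 and H3-C3 look like on the far side of the saddle point?

A: For these two bonds, once 76% of the stretch of the path in which the bonds change lies behind, the electronic energy at B3LYP-D3(BJ)/def2-SVP in the gas phase has come to 17.2 kcal/mol above the minimum at the reactant end of the path; H3-O7 measures 0.99 Å (bond order 0.74), H3-C3 measures 1.76 Å (0.10). At 76% of that stretch the path is not yet at its end: the energy there lies 6.7 kcal/mol above the minimum at the product end of the path. The step as a whole carries a reaction energy that comes to 10.5 kcal/mol between the minima at the two ends of the path, in electronic energy at B3LYP-D3(BJ)/def2-SVP in the gas phase.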